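Bonds to make and break in `O=[c:8]1[o:6][n:1][c:9](-[c:5]2ccc(OC(F)(F)F)nc2)[o:4]1>>O=[C:8]=[O:6].FC(F)(F)Oc1cc[c:5]([N:1]=[C:9]=[O:4])cn1`: C5-N1 forms, and C5-C9, N1-O6 and C8-O4 break.

As drawn, from left to right, this step is a loss of carbon dioxide from a dioxazolone to an isocyanate (the Lossen type).

Notes on the left side first. The one reactant, `O=[c:8]1[o:6][n:1][c:9](-[c:5]2ccc(OC(F)(F)F)nc2)[o:4]1`, is a five-membered ring running C8, O6, N1, C9, O4 and back to C8. C8 sits between the two ring oxygens, O6 and O4, and also carries an unlabelled exocyclic carbonyl oxygen. N1 has O6 on one side and C9 on the other, joined to C9 by a double bond, and it bears no substituent. C9 lies between N1 and O4, and its substituent is a pyridine ring attached through the carbon C5. In that pyridine, C5 is meta to the ring nitrogen. The carbon para to C5 is bonded to the ring nitrogen and carries a trifluoromethoxy group.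

The right side has two molecules, and the five ring atoms divide between them: C8 and O6 go to one, and N1, C9 and O4 to the other. The first molecule, `O=[C:8]=[O:6]`, is carbon dioxide, made of C8, O6 and the exocyclic oxygen, and O6-C8 rises to a double bond. The second, `[O:4]=[C:9]=[N:1][c:5]1ccc(OC(F)(F)F)nc1`, is the isocyanate. C5 passes from C9 to N1, which puts the pyridine ring on nitrogen. C9-O4 rises to a double bond, leaving C9 bonded to N1 and O4 alone, in the open chain C5, N1, C9, O4.

Reaction energies are differences between the separate, relaxed molecules of the two sides; both levels are run on one set of geometries, from B3LYP-D3(BJ)/def2-SVP; all energies are electronic energies in the gas phase.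

This step's reaction energy reads -39.7 kcal/mol at M06-2X/def2-TZVP and -38.0 kcal/mol at ωB97M-V/def2-TZVP; that is a shift of +1.7 kcal/mol.

Among the 256 steps counted for this class, the shift has its median at +1.6 kcal/mol; +1.4 kcal/mol to +1.9 kcal/mol holds eight of ten; among those counted, this step lies inside that span.

Given a further step of the class, the class's rule gives its reaction energy at ωB97M-V/def2-TZVP as the one at M06-2X/def2-TZVP plus 1.6 kcal/mol, allowing 0.3 kcal/mol (how far the span above reaches from its median); the margin tells how well the one level can stand in for the other in this class, not how accurate either is.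

For this step the rule yields -39.7 kcal/mol plus 1.6 kcal/mol, that is -38.1 kcal/mol, against -38.0 kcal/mol at ωB97M-V/def2-TZVP; 0.1 kcal/mol apart, inside the margin.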